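Seeing the two structures, the forecaster thought of a single act in which a three-atom unit adds across a ring double bond. The drawn species fix the names: partner A is `[CH2-:8]/[N+:3](C)=[CH:1]/C#N`, which bears C1, N3 and C8, and partner B is `[CH:4]1=[CH:5]C1`, which bears C4 and C5. In partner A the nitrogen N3 carries a formal positive charge and a methyl group, the methylene carbon C8 carries the formal negative charge, and C1 bears the cyano group. Partner B is a three-membered carbon ring with one double bond. In the product the bonds C1-C5 and C8-C4 are new bonds, and a five-membered ring with one nitrogen shares an edge with the three-membered ring.

The forecaster reasoned that the two ends of the three-atom unit differ. It thought that the bare methylene end would give its electrons more readily, while the cyano group was thought to draw charge away from the other end. The two alkene carbons should be equivalent at the start, so any difference between the new bonds was expected to come from the charged partner alone. The contact at the methylene end was therefore expected to be the shorter of the two at the saddle point, and the contact at the cyano-bearing end was expected to be the longer.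

The forecaster argued that the small ring would be an unusually reactive acceptor of such an addition, and that the reaction should release much energy. It reasoned that the charged partner should itself be high in energy, with frontier orbitals expected to lie close to those of a simple alkene. The forecaster concluded that the saddle point would lie toward the reactant side, with the partners still apart and not much deformed. The forecaster inferred that the climb out of the encounter complex should be small.

The optimised saddle point has the endo shape, and the geometry comes before any energy. At the cyano-bearing end the structure shows a C1-C5 distance of 2.60 Å at the transition state; the forecast of 2.45 Å for C1-C5 is 0.15 Å shorter than the calculated value and counts as a hit. At the methylene end the same structure has a C8-C4 distance of 2.53 Å. For this contact, the forecast of 2.25 Å for C8-C4 is 0.28 Å shorter than the calculated value. At the far end of the path the ring is closed, with a C1-C5 distance of 1.53 Å at the product end of the path and a C8-C4 distance of 1.52 Å.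

How much bonding do these contacts already hold? A convention is needed here: by bond order is meant the Wiberg bond order in the IAO basis, by charge the IAO charge, at B3LYP-D3(BJ)/def2-SVP. On that footing, the bond order of C1-C5 at the transition state, 0.16, and that of C8-C4, 0.19, are about the same. Expressed as progress, the two forming bonds have made 14% of their change in bond order on average at the transition state. The ring double bond of partner B is found with a C5-C4 bond order of 1.73, and partner A keeps a C8-N3 bond order of 1.42. Where the saddle point lies on the path is then settled: the blind forecast that the transition state would be early holds: this is an early transition state.

The electron flow between the fragments can be stated in one line: partner A has given up 0.07 e of charge at the transition state. The frontier orbitals give two routes for it, and the gap from the HOMO of partner A to the LUMO of partner B at B3LYP-D3(BJ)/def2-SVP, 5.3 eV, and the gap from the HOMO of partner B to the LUMO of partner A at B3LYP-D3(BJ)/def2-SVP, 5.5 eV, are about the same.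

The energies remain, and their convention is as follows: energies are given in electronic energy at ωB97M-V/def2-TZVP//B3LYP-D3(BJ)/def2-SVP in the gas phase, unless something else is named, and a barrier is counted from the complex of the two partners. Across the whole step the calculation gives a reaction energy in electronic energy between the minima at the two ends of the path at ωB97M-V/def2-TZVP//B3LYP-D3(BJ)/def2-SVP in the gas phase that comes to -85.2 kcal/mol. The climb was evaluated with several functionals. One of them yields a barrier in electronic energy above the complex of the two partners at M06-2X/6-31G(d)//B3LYP-D3(BJ)/def2-SVP in the gas phase that comes to 1.5 kcal/mol. Another yields a barrier in electronic energy above the complex of the two partners at ωB97X-D/def2-TZVP//B3LYP-D3(BJ)/def2-SVP in the gas phase that comes to 2.9 kcal/mol. The reference method of the text leads to a barrier in electronic energy above the complex of the two partners at ωB97M-V/def2-TZVP//B3LYP-D3(BJ)/def2-SVP in the gas phase that comes to 1.9 kcal/mol. The blind forecast of 6.0 kcal/mol for the barrier in electronic energy above the complex of the two partners at ωB97M-V/def2-TZVP//B3LYP-D3(BJ)/def2-SVP in the gas phase lies 4.1 kcal/mol over the calculated value.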